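Look at what you are given: `COC(=O)[C:4](C)=[N+:2]=[N-:6].COC(=O)C[C:5]#[C:8]C>>COC(=O)C[C:5]1=[C:8](C)[N:6]=[N:2][C@:4]1(C)C(=O)OC`. On the left, C4 carries a methyl group and an ester group and is double-bonded to N2, which bears the positive formal charge, while N6 at the end of the chain bears the negative one. In the partner, C5 and C8 share a triple bond. C8 carries a methyl group, and C5 carries a methylene group that leads on to a second ester group. What must happen?

The step drawn here, read from left to right, is a 1,3-dipolar cycloaddition of a diazo compound to an alkyne.

Which bonds change? Two bonds form, C4-C5 and N6-C8. C4-N2 drops to a single bond, and C5-C8 is drawn as a double bond in the product. The product as drawn holds a ring of five atoms: C4, C5, C8, N6 and N2. At the saddle point the reacting atoms form a ring of five atoms, and the carbonyl group on C4 is s-trans. That saddle point and the minima on both sides were optimised at B3LYP-D3(BJ)/def2-SVP, and each other level you meet here is a single point on those geometries.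

Two questions stay open. How far does each other level shift the barrier, and how high is the barrier at each one? Unless something else is named, an energy here is an electronic energy at B3LYP-D3(BJ)/def2-SVP in the gas phase and a barrier is counted from the separated molecules.

Start with the level whose name differs only in its basis set: in the calculation, set against B3LYP-D3(BJ)/def2-SVP, B3LYP-D3(BJ)/6-31G(d)//B3LYP-D3(BJ)/def2-SVP moves the barrier, counted from the separated molecules, by 0.8 kcal/mol: the two values count as about the same; both barriers are in electronic energy in the gas phase. Now keep that basis set and take another name in front of it. Set against B3LYP-D3(BJ)/def2-SVP, M06-2X/6-31G(d)//B3LYP-D3(BJ)/def2-SVP raises the barrier, counted from the separated molecules, by 3.2 kcal/mol; both barriers are in electronic energy in the gas phase. The last level differs in both parts of its name. Set against B3LYP-D3(BJ)/def2-SVP, ωB97X-D/6-311+G(d,p)//B3LYP-D3(BJ)/def2-SVP raises the barrier, counted from the separated molecules, by 6.4 kcal/mol; both barriers are in electronic energy in the gas phase.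

What does the barrier come to at each level? As computed, with the saddle point and the minima on both sides kept as optimised at B3LYP-D3(BJ)/def2-SVP, the barrier in electronic energy above the separated molecules in the gas phase comes to 11.0 kcal/mol at B3LYP-D3(BJ)/def2-SVP, 10.2 kcal/mol at B3LYP-D3(BJ)/6-31G(d), 14.2 kcal/mol at M06-2X/6-31G(d) and 17.4 kcal/mol at ωB97X-D/6-311+G(d,p).

Now the reaction energies, in the same order of levels. The calculation gives a reaction energy that comes to -50.3 kcal/mol in electronic energy between the separate, relaxed molecules of the two sides at B3LYP-D3(BJ)/def2-SVP in the gas phase, and beside it a reaction energy that comes to -53.1 kcal/mol in electronic energy between the separate, relaxed molecules of the two sides at B3LYP-D3(BJ)/6-31G(d)//B3LYP-D3(BJ)/def2-SVP in the gas phase. Then come a reaction energy that comes to -54.7 kcal/mol in electronic energy between the separate, relaxed molecules of the two sides at M06-2X/6-31G(d)//B3LYP-D3(BJ)/def2-SVP in the gas phase and a reaction energy that comes to -52.0 kcal/mol in electronic energy between the separate, relaxed molecules of the two sides at ωB97X-D/6-311+G(d,p)//B3LYP-D3(BJ)/def2-SVP in the gas phase.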